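The trimethylsilyl member: `C[Si](C)(C)[C-:3]([CH:4]=[CH2:9])[N+:7](C)=[CH2:6]>>C[Si](C)(C)[C:3]1=[CH:4][CH2:9][CH2:6][N:7]1C`. The methyl member: `C[C-:3]([CH:4]=[CH2:9])[N+:7](C)=[CH2:6]>>C[C:3]1=[CH:4][CH2:9][CH2:6][N:7]1C`.

The pair shown is made of two reactions of a single class: from left to right as drawn, a 1,5-electrocyclisation of a C-vinyl azomethine ylide each time.

Both reactions run along the same five-atom chain, C6, N7, C3, C4 and C9. On the left-hand side of each stands an open chain with two formal charges: N7 is positive and double-bonded to the methylene carbon C6, C3 is negative, and C4 is double-bonded to the methylene carbon C9. On the right-hand side stands a neutral five-membered ring of N7, C3, C4, C9 and C6. The new bond is C6-C9, a single bond that closes the ring. N7-C6 drops to a single bond, C4-C9 drops to a single bond, and C3-C4 rises to a double bond. The one group that is changed is the substituent on C3: a trimethylsilyl group in the trimethylsilyl member, a methyl group in the methyl member. On both sides the group sits directly on C3, an atom whose bond to C4 changes. On the left-hand side C3 lies between N7 and C4; on the right-hand side it is the ring carbon between the same two atoms. C6 and C9, the ends of the new bond, are each separated from C3 by one atom.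

What is compared throughout is the electronic reaction energy at B3LYP-D3(BJ)/def2-SVP; the four numbers rest on the structures optimised in the gas phase; which member has the lower, that is the more negative, reaction energy is said only for differences above 1.0 kcal/mol; a reaction energy is, for both members, the difference between the reactant and the product, each at its lowest located minimum, left-hand side subtracted from right-hand side.

The reaction energies in the gas phase are -41.0 kcal/mol (the trimethylsilyl member) and -38.2 kcal/mol (the methyl member); the trimethylsilyl member's reaction energy is the lower of the two, by 2.8 kcal/mol.

The trimethylsilyl member has a reaction energy of -38.6 kcal/mol in a conductor-like polarizable continuum model of acetonitrile, the methyl member one of -36.2 kcal/mol; the difference comes to 2.4 kcal/mol, and the lower value belongs to the trimethylsilyl member.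

Run the methyl member's reaction forwards and the trimethylsilyl member's backwards, on paper: the energy of that exchange is the methyl member's reaction energy less the trimethylsilyl member's.

From the gas phase to the conductor-like model of acetonitrile, +2.4 kcal/mol is the shift of the trimethylsilyl member's reaction energy and +2.0 kcal/mol that of the methyl member's; the difference between the two changes by 0.4 kcal/mol, from +2.8 kcal/mol to +2.4 kcal/mol.

The count for this class covers 122 pairs built from 78 reactions: this change of medium shifts a reaction energy by 1.8 kcal/mol and the difference within a pair by 0.7 kcal/mol, median sizes; in eight pairs out of ten the difference changes by at most 1.5 kcal/mol; of 107 pairs with a lower member in the gas phase, that member is still the lower in the conductor-like model of acetonitrile in 93, the other one in 1, and the call is too close in 13; that count includes this pair.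

If the pair is a new one of this class, the difference in the conductor-like model of acetonitrile can be put equal to the one in the gas phase, a rule that is off by 1.5 kcal/mol or less eight times out of ten; in 93 of the 107 ranked pairs the lower member stays the same; the 0.7 kcal/mol of a difference compares with 1.8 kcal/mol for a reaction energy on its own: at least double; what is measured is the change of medium, not the error of the continuum model.

This pair: a change of 0.4 kcal/mol in the difference, within the 1.5 kcal/mol that covers eight pairs in ten; and the trimethylsilyl member keeps the lower reaction energy from the gas phase to the conductor-like model of acetonitrile.

How often such an estimate holds was counted on some computed cases of the class; for further cases it may hold less often.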